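What can be read off the drawings before any number is asked for? The dipole `c1ccc([CH:1]=[N+:4]=[N-:5])cc1` carries a phenyl ring and one hydrogen on C1. C1 is joined to N4, which bears the formal positive charge, and N4 is joined to the terminal N5, which bears the formal negative charge. The alkyne `FC(F)(F)[C:3]#[CH:7]` has a trifluoromethyl group on C3 and a single hydrogen on C7. Each molecule therefore has two unlike ends, and the ends can be paired in two ways.

Which bonds does each pairing make? On the substituted carbon at nitrogen path, C1-C7 forms and N5-C3 forms, giving `FC(F)(F)[C:3]1=[CH:7][C@@H:1](c2ccccc2)[N:4]=[N:5]1`. On the substituted carbon at carbon path, C1-C3 forms and N5-C7 forms, giving `FC(F)(F)C1=CN=N[C@@H]1c1ccccc1`. In both products the new ring has five members, the triple bond of the alkyne is drawn as a double bond, and the C1-N4 double bond of the dipole is drawn as a single bond. The phenyl-bearing carbon and the trifluoromethyl-bearing carbon are direct neighbours only in the second product.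

What would one say from the structures alone? The forecaster reasoned that C1 should be the nucleophilic end of the dipole. It reasoned that the trifluoromethyl group should make the remote C7 the best acceptor site of the alkyne. The forecaster argued that joining C1 to C7 would also keep the phenyl and trifluoromethyl groups apart, whereas the other pairing would bring them side by side. The forecaster expected that the substituted carbon at nitrogen path would have the lower barrier.

A barrier means something only once its convention is fixed: unless something else is named, an energy here is an electronic energy at ωB97M-V/def2-TZVP on geometries from B3LYP-D3(BJ)/def2-SVP in the gas phase, and a barrier is counted from the separated molecules. Now the two barriers side by side. The blind forecast that the substituted carbon at nitrogen path would have the lower barrier does not hold: the barrier in electronic energy above the separated molecules at ωB97M-V/def2-TZVP//B3LYP-D3(BJ)/def2-SVP in the gas phase on the substituted carbon at nitrogen path, 11.2 kcal/mol, and that on the substituted carbon at carbon path, 10.2 kcal/mol, are about the same.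

How wide is the gap, stated on its own? In the calculation, the barrier in electronic energy above the separated molecules at ωB97M-V/def2-TZVP//B3LYP-D3(BJ)/def2-SVP in the gas phase of the substituted carbon at carbon path and that of the substituted carbon at nitrogen path lie 1.0 kcal/mol apart, which counts as about the same.

What do the two saddle points look like? In each, the reacting atoms form a ring of five atoms. The optimised structure on the one side shows 2.24 Å for C1-C7 and 2.33 Å for N5-C3 at the transition state of the substituted carbon at nitrogen path. The other saddle point has 2.27 Å for C1-C3 and 2.29 Å for N5-C7 at the transition state of the substituted carbon at carbon path. A distance alone does not tell how much of a bond is there, and for that a definition is needed: bond orders are Wiberg bond orders in the IAO basis and charges are IAO charges, at B3LYP-D3(BJ)/def2-SVP. On that measure, C1-C3 and N5-C7 are about equally far along at the transition state of the substituted carbon at carbon path. As for the place of the saddle points along the way, the transition state is early in both paths.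

Where does the charge sit on the alkyne carbons? With C3 bound for nitrogen, the computed saddle point carries a charge of -0.18 e on C7 at the transition state of the substituted carbon at nitrogen path and a charge of -0.14 e on C3. With C3 bound for carbon, it carries a charge of -0.14 e on C3 at the transition state of the substituted carbon at carbon path and a charge of -0.19 e on C7. And the dipole ends? There, the two paths are about the same in the charge on C1 and the charge on N5, all at the transition state.

Does the product side separate the two rings? For the energy set free, the reaction energy in electronic energy between the separate, relaxed molecules of the two sides at ωB97M-V/def2-TZVP//B3LYP-D3(BJ)/def2-SVP in the gas phase on the substituted carbon at nitrogen path, -57.3 kcal/mol, and that on the substituted carbon at carbon path, -57.7 kcal/mol, are about the same.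

How does the comparison look at the level that supplied the geometries? There, the barrier in electronic energy above the separated molecules at B3LYP-D3(BJ)/def2-SVP in the gas phase on the substituted carbon at carbon path, 6.4 kcal/mol, is lower than that on the substituted carbon at nitrogen path, 8.4 kcal/mol.

What, then, may be said about the fork as a whole? By the electronic energies, the substituted carbon at carbon path and the substituted carbon at nitrogen path lie too close to name a winner.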